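Look at the groups on the reacting atoms in `COC/[CH:6]=[N+:1]1\CCC(=O)[N-:8]1.N#CC[N:3]=[CH2:9]>>COC[C@H:6]1[N:1]2CCC(=O)[N:8]2[CH2:9][N:3]1CC#N`. C6 carries a methoxymethyl group and is double-bonded to N1, which bears the positive charge. N8 is bonded to N1 in the same five-membered ring, bears the negative charge and stands next to the ring's carbonyl group. And the partner? N3 carries the cyanomethyl group, and C9 is a methylene end. Which bonds must change? C6-N3 and N8-C9 form, while C6-N1 and N3-C9 each drop to a single bond.

As drawn, from left to right, this step is a 1,3-dipolar cycloaddition of an azomethine imine to an imine.

How high is the barrier of this step? One saddle point can be quoted as several numbers, so which kind of energy do you take, and from which zero do you count?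

Begin with the convention: the level is ωB97M-V/def2-TZVP//B3LYP-D3(BJ)/def2-SVP in the gas phase, the energies are given in electronic energy and a barrier is counted from the separated molecules, unless something else is named. On that footing the calculation finds a 2.9 kcal/mol barrier in electronic energy above the separated molecules at ωB97M-V/def2-TZVP//B3LYP-D3(BJ)/def2-SVP in the gas phase. What about zero-point energy? The saddle point then stands at a 4.8 kcal/mol barrier in electronic energy with zero-point energy above the separated molecules at ωB97M-V/def2-TZVP//B3LYP-D3(BJ)/def2-SVP in the gas phase. And enthalpy? Here you read a 4.1 kcal/mol barrier in enthalpy above the separated molecules at ωB97M-V/def2-TZVP//B3LYP-D3(BJ)/def2-SVP in the gas phase.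

Now take free energy with all modes harmonic, and you have an 18.7 kcal/mol barrier in free energy (harmonic, 1 atm) above the separated molecules at ωB97M-V/def2-TZVP//B3LYP-D3(BJ)/def2-SVP in the gas phase. Does the treatment of the low modes matter? Handled after Grimme, they give a 19.0 kcal/mol barrier in free energy (low modes after Grimme, 1 atm) above the separated molecules at ωB97M-V/def2-TZVP//B3LYP-D3(BJ)/def2-SVP in the gas phase.

The standard state of a free energy for dissolved molecules is the fixed concentration to which that free energy refers. Change the standard state in the harmonic count and you get a 16.8 kcal/mol barrier in free energy (harmonic, 1 M) above the separated molecules at ωB97M-V/def2-TZVP//B3LYP-D3(BJ)/def2-SVP in the gas phase. With the Grimme treatment, the same change leaves a 17.1 kcal/mol barrier in free energy (low modes after Grimme, 1 M) above the separated molecules at ωB97M-V/def2-TZVP//B3LYP-D3(BJ)/def2-SVP in the gas phase.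

Now the starting point. Must you count from the separated molecules? The two partners also form a complex, and from that minimum the calculation has a 17.9 kcal/mol barrier in electronic energy above the complex of the two partners at ωB97M-V/def2-TZVP//B3LYP-D3(BJ)/def2-SVP in the gas phase. From the same complex, the Grimme treatment of free energy stands at a 20.2 kcal/mol barrier in free energy (low modes after Grimme, 1 atm) above the complex of the two partners at ωB97M-V/def2-TZVP//B3LYP-D3(BJ)/def2-SVP in the gas phase. How far apart do the two zeros lie? Counted from the complex of the two partners the barrier in electronic energy at B3LYP-D3(BJ)/def2-SVP in the gas phase is 15.8 kcal/mol higher than counted from the separated molecules. Keep basis-set superposition in mind: with a double-zeta basis, partners that sit close use each other's basis functions, so the complex and the saddle point both come out a few kcal/mol too low relative to the separated molecules.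

Where does the step lead? The step has a reaction energy that comes to -15.7 kcal/mol in electronic energy between the minima at the two ends of the path at B3LYP-D3(BJ)/def2-SVP in the gas phase. The step reaches a reaction energy that comes to -18.7 kcal/mol in electronic energy between the minima at the two ends of the path at ωB97M-V/def2-TZVP//B3LYP-D3(BJ)/def2-SVP in the gas phase.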